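`C1CC1[C:8]([CH2:9][CH2:2][CH:5]=[CH2:4])=[CH2:6]`

Notes to self on the ring of six atoms in which everything happens: C4, C5, C2, C9, C8 and C6. The starting diene is `C1CC1[C:8]([CH2:9][CH2:2][CH:5]=[CH2:4])=[CH2:6]`, and the whole step reads `C1CC1[C:8]([CH2:9][CH2:2][CH:5]=[CH2:4])=[CH2:6]>>C1CC1[C:8](=[CH2:9])[CH2:6][CH2:4][CH:5]=[CH2:2]`. Reading the labels: C8 carries the cyclopropyl group and a double bond to the methylene C6. C8 is also joined to C9, C9 to C2, C2 to C5, and C5 has a double bond to the terminal methylene C4. The cyclopropyl ring of three carbons is a spectator and appears unchanged on both sides.

What has to change? C4-C6 forms, joining the two methylene ends. C2-C9 breaks, the single bond in the middle of the tether. C5-C2 rises to a double bond and C9-C8 rises to a double bond. C4-C5 drops to a single bond and C8-C6 drops to a single bond. The product is `C=CCCC(=C)C1CC1`, the same connectivity as the starting material with the labels moved round.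

The fork lies in the shape of the transition state and nowhere in the bond list. The six reacting atoms can close up as a chair or as a boat, and those are the names of the two paths. Open questions: how far has each of the two sigma bonds come at each saddle point? How evenly do the changes run? How high is each barrier from the common reactant?

A convention for the bookkeeping: bond orders are Wiberg bond orders in the IAO basis, at B3LYP-D3(BJ)/def2-SVP.

Chair path. For the new bond, C4-C6 has made 51% of its change in bond order at the chair transition state, and for the old one, C2-C9 has made 49% of its change in bond order. As a summary of the pair, on average the two forming and breaking bonds stand at 50% of their change in bond order. The optimised saddle point comes with a synchronicity of 0.98 at the chair transition state.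

Boat path. Here C4-C6 has made 43% of its change in bond order at the boat transition state, while C2-C9 has made 58% of its change in bond order. For the pair, on average the two forming and breaking bonds stand at 50% of their change in bond order. This structure has a synchronicity of 0.85 at the boat transition state.

As for where the saddle points sit along the way, the transition state is central in both paths.

Now the energies, with the convention stated once: unless something else is named, an energy here is an electronic energy at ωB97M-V/def2-TZVP on geometries from B3LYP-D3(BJ)/def2-SVP in the gas phase, and a barrier is counted from the reactant at its lowest located minimum. Reactant and product are drawn as the same molecule, and the question is what the two sides come to when each is relaxed. In the calculation, the reaction energy in electronic energy between the separate, relaxed molecules of the two sides at ωB97M-V/def2-TZVP//B3LYP-D3(BJ)/def2-SVP in the gas phase on the boat path, 0.0 kcal/mol, and that on the chair path, -0.2 kcal/mol, are about the same.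

The barriers, both from the same zero: from the boat path to the chair path the barrier in electronic energy above the reactant at its lowest located minimum at ωB97M-V/def2-TZVP//B3LYP-D3(BJ)/def2-SVP in the gas phase goes down by 7.4 kcal/mol, from 44.9 kcal/mol to 37.5 kcal/mol. The verdict: the chair path is favoured over the boat path, of the paths computed.

What sets the two transition states apart? One question at a time. For the forming bond, the share of its change in bond order that C4-C6 has made at the boat transition state, 43%, is smaller than that at the chair transition state, 51%. For the breaking bond, the share of its change in bond order that C2-C9 has made at the chair transition state, 49%, is smaller than that at the boat transition state, 58%. For the pair as a whole, the mean share of their change in bond order that the two forming and breaking bonds have made at the boat transition state, 50%, and that at the chair transition state, 50%, are about the same. For the evenness of all the changes, the synchronicity at the chair transition state, 0.98, is larger than that at the boat transition state, 0.85.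

Last check for later use, the same two barriers at the level of the geometries: the barrier in electronic energy above the reactant at its lowest located minimum at B3LYP-D3(BJ)/def2-SVP in the gas phase on the chair path, 32.3 kcal/mol, is lower than that on the boat path, 38.6 kcal/mol.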